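Let us read the changing bonds straight off the board: `C[C:5](C)([CH3:1])[N+:2](C)(C)[O-:6]>>C[C:5](C)=[CH2:1].C[N:2](C)[OH:6]`. We have a tert-butyl group on a dimethylamine oxide nitrogen, and on the right an alkene and a hydroxylamine. H1-O6 forms, H1-C1 breaks and C5-N2 breaks. For the far side of the hydroxylamine and the alkene, where the path ends, the product molecules lie side by side in one complex.

Reactant end of the path, transition state, product end: in that order, the named atoms' IAO charges, at B3LYP-D3(BJ)/def2-SVP, in e: H1 0.16, 0.23, 0.34; C1 -0.39, -0.44, -0.34; C5 0.14, 0.10, 0.06; N2 0.27, 0.09, -0.09; O6 -0.71, -0.51, -0.48. N2 is the ammonium nitrogen of the drawing, carrying two methyl groups, the oxide oxygen and the tert-butyl carbon, and on the way to the transition state N2 has become more negative by 0.18 e: the largest such shift among the named atoms. O6 is the oxide oxygen drawn with the formal negative charge, bonded on the left to nitrogen alone, and the largest shift toward positive charge among the named atoms on the way to the transition state is O6's: 0.20 e. Of the whole shift in charge on the named atoms about half lies before the transition state.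

The Wiberg bond orders (IAO basis, at B3LYP-D3(BJ)/def2-SVP) of the bonds that change, again at the reactant end of the path, the transition state and the product end: H1-O6 0.02, 0.35, 0.82; H1-C1 0.93, 0.54, 0.03; C5-N2 0.83, 0.34, 0.00; C1-C5 1.01, 1.30, 1.87. C5-N2 ties the quaternary carbon of the tert-butyl group to the nitrogen, while H1-O6 joins a methyl hydrogen to the oxide oxygen; in the calculation, of the bonds that form or break, C5-N2, which breaks, has come furthest at the transition state, 59% of its change in bond order, and H1-O6, which forms, least, 42%. Over the bonds that form or break (H1-O6, H1-C1 and C5-N2), and not over those that only change their order, the synchronicity at the transition state comes to 0.88; at 1 all of them would have gone through the same share of their change in bond order. For the passage of the methyl hydrogen H1 to the oxide oxygen, we find a 27.1 kcal/mol barrier in electronic energy above the reactant at its lowest located minimum at ωB97M-V/def2-TZVP//B3LYP-D3(BJ)/def2-SVP in the gas phase.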